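Drawn with its labels, the step is `CCO/[CH:9]=[CH:7]/[CH:6]=[CH:3]/COC[CH:4]=[CH2:1]>>CCO[C@H:9]1[CH2:1][C@@H:4]2COC[C@H:3]2[CH:6]=[CH:7]1`. C9 carries the ethoxy group and a double bond to C7. C3 carries a double bond to C6, and also a methylene that runs through an oxygen and a second methylene to C4. C4 is double-bonded to the terminal methylene C1. The new bonds are C3-C4 and C9-C1; C6-C7 rises to a double bond, and C3-C6, C7-C9 and C4-C1 each drop to a single bond. The product `CCO[C@@H]1C=C[C@@H]2COC[C@H]2C1` holds a six-membered ring fused to a five-membered ring that contains the oxygen.

As drawn, from left to right, this step is an intramolecular Diels-Alder reaction.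

A careful reader of any barrier for this step asks what exactly is being quoted. Which kind of energy is it, and counted from where? Which level stands behind it? How far does the number move when one of these choices changes? Unless something else is named, barriers are counted from the reactant at its lowest located minimum and given in electronic energy, in the gas phase, at ωB97M-V/def2-TZVP//B3LYP-D3(BJ)/def2-SVP. The calculation arrives at a barrier of 29.9 kcal/mol above the reactant at its lowest located minimum, in electronic energy at ωB97M-V/def2-TZVP//B3LYP-D3(BJ)/def2-SVP in the gas phase.

What does the bare electronic energy leave out? Zero-point energy is the vibrational energy that a molecule retains even in its lowest state. Including it yields a barrier of 30.5 kcal/mol above the reactant at its lowest located minimum, in electronic energy with zero-point energy at ωB97M-V/def2-TZVP//B3LYP-D3(BJ)/def2-SVP in the gas phase. Checked on the geometry's own level, the barrier, counted from the reactant at its lowest located minimum, moves by 0.6 kcal/mol when electronic energy with zero-point energy takes the place of electronic energy at B3LYP-D3(BJ)/def2-SVP in the gas phase: the two values count as about the same.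

Enthalpy is the next kind to examine, and here the step has a barrier of 29.2 kcal/mol above the reactant at its lowest located minimum, in enthalpy at ωB97M-V/def2-TZVP//B3LYP-D3(BJ)/def2-SVP in the gas phase. The barrier, counted from the reactant at its lowest located minimum, moves by 0.7 kcal/mol when enthalpy takes the place of electronic energy at B3LYP-D3(BJ)/def2-SVP in the gas phase: the two values count as about the same.

What about free energy? The saddle point now stands at a barrier of 33.6 kcal/mol above the reactant at its lowest located minimum, in free energy (harmonic, 1 atm) at ωB97M-V/def2-TZVP//B3LYP-D3(BJ)/def2-SVP in the gas phase. The barrier, counted from the reactant at its lowest located minimum, rises by 3.7 kcal/mol when free energy (harmonic, 1 atm) takes the place of electronic energy at B3LYP-D3(BJ)/def2-SVP in the gas phase.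

How much hangs on the low modes? Treating them differently gives a barrier of 32.5 kcal/mol above the reactant at its lowest located minimum, in free energy (low modes after Grimme, 1 atm) at ωB97M-V/def2-TZVP//B3LYP-D3(BJ)/def2-SVP in the gas phase. The barrier, counted from the reactant at its lowest located minimum, rises by 2.6 kcal/mol when free energy (low modes after Grimme, 1 atm) takes the place of electronic energy at B3LYP-D3(BJ)/def2-SVP in the gas phase.

One choice remains among the free energies, the standard state. The harmonic treatment then gives a barrier of 33.6 kcal/mol above the reactant at its lowest located minimum, in free energy (harmonic, 1 M) at ωB97M-V/def2-TZVP//B3LYP-D3(BJ)/def2-SVP in the gas phase, and the barrier, counted from the reactant at its lowest located minimum, rises by 3.7 kcal/mol when free energy (harmonic, 1 M) takes the place of electronic energy at B3LYP-D3(BJ)/def2-SVP in the gas phase. With the low modes after Grimme, the step has a barrier of 32.5 kcal/mol above the reactant at its lowest located minimum, in free energy (low modes after Grimme, 1 M) at ωB97M-V/def2-TZVP//B3LYP-D3(BJ)/def2-SVP in the gas phase, and the barrier, counted from the reactant at its lowest located minimum, rises by 2.6 kcal/mol when free energy (low modes after Grimme, 1 M) takes the place of electronic energy at B3LYP-D3(BJ)/def2-SVP in the gas phase.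

Now keep the structures and change the level, returning to electronic energy. With the saddle point and the minima on both sides kept as optimised at B3LYP-D3(BJ)/def2-SVP, the barrier in electronic energy above the reactant at its lowest located minimum in the gas phase comes to 25.4 kcal/mol at B3LYP-D3(BJ)/def2-SVP, 28.7 kcal/mol at M06-2X/6-311+G(d,p), 24.7 kcal/mol at PBE0-D3(BJ)/def2-TZVP, 31.2 kcal/mol at ωB97X-D/def2-TZVP and 29.9 kcal/mol at ωB97M-V/def2-TZVP.

What does each level do against the one that supplied the geometries? From B3LYP-D3(BJ)/def2-SVP to M06-2X/6-311+G(d,p)//B3LYP-D3(BJ)/def2-SVP the barrier, counted from the reactant at its lowest located minimum, rises by 3.3 kcal/mol; both barriers are in electronic energy in the gas phase. From B3LYP-D3(BJ)/def2-SVP to PBE0-D3(BJ)/def2-TZVP//B3LYP-D3(BJ)/def2-SVP the barrier, counted from the reactant at its lowest located minimum, moves by 0.7 kcal/mol: the two values count as about the same; both barriers are in electronic energy in the gas phase. From B3LYP-D3(BJ)/def2-SVP to ωB97X-D/def2-TZVP//B3LYP-D3(BJ)/def2-SVP the barrier, counted from the reactant at its lowest located minimum, rises by 5.8 kcal/mol; both barriers are in electronic energy in the gas phase.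

Where does the step lead? The path ends with a -31.8 kcal/mol reaction energy between the minima at the two ends of the path, in electronic energy at B3LYP-D3(BJ)/def2-SVP in the gas phase. The step has a -36.8 kcal/mol reaction energy between the minima at the two ends of the path, in electronic energy at ωB97M-V/def2-TZVP//B3LYP-D3(BJ)/def2-SVP in the gas phase.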